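Here is the reaction, and I want you to read it for the bonds to be made and broken, atom label by atom label: `N[C@H:8]1[CH2:4][C@@H:5](N)[CH2:7]1>>N[CH:8]=[CH2:7].N[CH:5]=[CH2:4]`. In this step two carbon-carbon bonds break and two carbon-carbon single bonds become double bonds; the steps of its class, steps that start from one molecule, taken from two public data sets and computed anew, all share this pattern of bonds between the same elements. For the class it counts which bonds change and which of them share an atom, nothing else in the molecule; no member has more than 10 non-hydrogen atoms.

What are you looking at on the left? A saturated ring of four carbon atoms, a cyclobutane. C8 and C5 stand across the ring from each other, and each bears an amino group and one hydrogen. C4 and C7 are the two methylene carbons between them, each bonded to both C8 and C5. Both C8 and C5 are drawn as stereocentres. Which bonds have to break? C8-C4 breaks, and C5-C7 breaks: these are opposite edges of the ring, with no atom in common. And what has to be made? No bond forms between atoms that were apart: C8-C7 and C5-C4 are ring bonds already. C8-C7 rises to a double bond, and C5-C4 rises to a double bond. What do you have on the right? Two separate molecules of aminoethene, identical as drawn: in each, a carbon with an amino group and one hydrogen is double-bonded to a terminal methylene carbon. At the saddle point the reacting atoms C8, C4, C5 and C7 form a ring of four atoms.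

Gas phase, electronic energies, barriers from the minimum at the reactant end of the path; the geometries come from B3LYP-D3(BJ)/def2-SVP. From M06-2X/def2-TZVP to ωB97M-V/def2-TZVP this step's barrier goes from 77.4 kcal/mol to 78.8 kcal/mol: by +1.4 kcal/mol. Of its class 67 steps are computed alike: for them that move has a median of +2.1 kcal/mol, and eight of ten lie between -0.6 kcal/mol and +3.0 kcal/mol: this step lies inside that span. A median move of +2.1 kcal/mol is less than the scatter around it: the allowance counts for more than the median; for a next step computed alike expect the barrier at ωB97M-V/def2-TZVP within 2.7 kcal/mol of its barrier at M06-2X/def2-TZVP plus the class's median: in the class itself that held for eight of ten or more of the steps. This step's own two misses: 1.4 kcal/mol with nothing added, 0.7 kcal/mol with the median added (79.5 kcal/mol against 78.8 kcal/mol); the second is within the allowance. The 67 steps counted include this step.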